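The six-membered ring `O=c1o[cH:9][cH:8][cH:3][c:5]1C(F)(F)F` holds a trifluoromethyl group on C5, and C5 is also bonded to the carbonyl carbon of the ring. C9, across the ring, is bonded to the ring oxygen and carries a hydrogen. The alkyne `CS[C:7]#[CH:4]` has a methylthio group on C7 and a hydrogen on C4. In the second reaction the alkyne is `[CH:7]#[CH:4]`, with a hydrogen on C7 in place of the methylthio group, and the ring is the same.

The reaction as drawn is `O=c1o[cH:9][cH:8][cH:3][c:5]1C(F)(F)F.CS[C:7]#[CH:4]>>CS[C:7]1=[CH:4][C@H:9]2OC(=O)[C@:5]1(C(F)(F)F)[CH:3]=[CH:8]2`. Two bonds form, C5-C7 and C9-C4. The group that differs sits directly on C7, an atom that gains a bond. C4, the other alkyne carbon, gains the second new bond. What does the group do to the barrier, and what does it do to each new bond at the transition state?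

Take the barrier. Unless something else is named, an energy here is an electronic energy at ωB97M-V/def2-TZVP on geometries from B3LYP-D3(BJ)/def2-SVP in the gas phase, and a barrier is counted from the separated molecules. The hydrogen member has a barrier for the hydrogen member of 22.2 kcal/mol in electronic energy above the separated molecules at ωB97M-V/def2-TZVP//B3LYP-D3(BJ)/def2-SVP in the gas phase. The methylthio member comes to a barrier for the methylthio member of 23.2 kcal/mol in electronic energy above the separated molecules at ωB97M-V/def2-TZVP//B3LYP-D3(BJ)/def2-SVP in the gas phase. In the calculation, the barrier in electronic energy above the separated molecules at ωB97M-V/def2-TZVP//B3LYP-D3(BJ)/def2-SVP in the gas phase of the methylthio member lies 1.1 kcal/mol above that of the hydrogen member.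

Now the transition states. The new bond at the changed atom is C5-C7. How long is it in each member? C5-C7 at the transition state of the methylthio member, 3.01 Å, is longer than that bond at the transition state of the hydrogen member, 2.30 Å. How far has it come? Bond orders are Wiberg bond orders in the IAO basis, at B3LYP-D3(BJ)/def2-SVP. The share of its change in bond order that C5-C7 has made at the transition state of the hydrogen member, 31%, is larger than that at the transition state of the methylthio member, 13%.

The other new bond joins C9 to C4, and C4 is the neighbour of the changed atom. What length does it have at the two saddle points? C9-C4 at the transition state of the hydrogen member, 2.14 Å, is longer than that bond at the transition state of the methylthio member, 1.88 Å. And its bond order? The share of its change in bond order that C9-C4 has made at the transition state of the methylthio member, 55%, is larger than that at the transition state of the hydrogen member, 38%.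

Within each member, how do the two new bonds compare? C9-C4 at the transition state of the methylthio member, 1.88 Å, is shorter than C5-C7, 3.01 Å. As for the progress of this pair, at the transition state of the methylthio member, C5-C7 is less advanced than C9-C4. The hydrogen member has its own pair of lengths: C5-C7 at the transition state of the hydrogen member, 2.30 Å, is longer than C9-C4, 2.14 Å.

Where on the path do these saddle points stand? The transition state is early in both members.

And where does the step end? The methylthio reaction gives `CSC1=C[C@@H]2C=C[C@@]1(C(F)(F)F)C(=O)O2`, the hydrogen reaction `O=C1O[C@H]2C=C[C@]1(C(F)(F)F)C=C2`. The reaction energy in electronic energy between the separate, relaxed molecules of the two sides at ωB97M-V/def2-TZVP//B3LYP-D3(BJ)/def2-SVP in the gas phase for the methylthio member, -37.3 kcal/mol, is higher than that for the hydrogen member, -40.6 kcal/mol.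

One question remains: how do the two barriers compare at the level of the geometries? The barrier in electronic energy above the separated molecules at B3LYP-D3(BJ)/def2-SVP in the gas phase for the methylthio member, 14.7 kcal/mol, is lower than that for the hydrogen member, 17.9 kcal/mol.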